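The bonds to be made and broken are read from the drawing `C[S@@:2](=O)[O:8][CH2:6][C:1]#[C:3]c1cccc(F)c1>>C[S@@:2](=O)(=[O:8])[C:3](c1cccc(F)c1)=[C:1]=[CH2:6]`: C3-S2 forms and C6-O8 breaks. As drawn, from left to right, this step is a [2,3] rearrangement of a propargyl sulfinate to an allenyl sulfone. In the reactant, S2 carries a methyl group, one doubly bonded oxygen and O8, and O8 links it to the methylene carbon C6. C6 stands on the alkyne carbon C1, and the triple bond C3-C1 ends at C3, which bears a phenyl ring with fluorine meta to the point of attachment. C3 lies two bonds from C6 along the carbon chain. In the product, C3 carries the aryl ring and S2, C1 is the middle carbon of an allene, and C6 is its terminal methylene. C1-C6 rises to a double bond, and C3-C1 is a double bond where the reactant has a triple bond. O8-S2 rises to a double bond, and S2 has as its four partners two doubly bonded oxygens, the methyl group and C3. Both species are drawn neutral, with no formal charge on any atom. At the saddle point the reacting atoms S2, O8, C6, C1 and C3 form a ring of five atoms. Every barrier is taken from the reactant at its lowest located minimum; the geometries are those optimised in the gas phase, and a solvent model enters by single-point energies on them; the level is B3LYP-D3(BJ)/def2-SVP throughout, and the kind of energy is electronic. From the gas phase to a conductor-like polarizable continuum model of acetonitrile this step's barrier goes from 33.5 kcal/mol to 30.8 kcal/mol; the shift with the change of medium is -2.7 kcal/mol. Among the steps counted for the class, 79 in all, the shifts centre on a median of -1.9 kcal/mol, with eight of ten inside -3.1 kcal/mol to -1.3 kcal/mol; this step is one of the counted; it lies within that span. Turning to a further step of this class, the class's rule gives that step's barrier in the conductor-like model of acetonitrile as the one in the gas phase less 1.9 kcal/mol, the margin being 1.2 kcal/mol, the farthest that the span runs from its median; the margin is on the shift alone, not on how true the continuum model is; more than half of the median shift is margin here (1.2 kcal/mol of 1.9 kcal/mol): the direction carries to a further step, the size much less so. On the present step 33.5 kcal/mol less 1.9 kcal/mol comes out at 31.6 kcal/mol; in the conductor-like model of acetonitrile the calculation finds 30.8 kcal/mol, a distance of 0.8 kcal/mol, inside the margin; had nothing been taken off, 2.7 kcal/mol would lie between the two. A basis as small as def2-SVP describes oxidised sulfur poorly. B3LYP-D3(BJ)/def2-SVP puts this step's gas-phase barrier too high: on the same geometries ωB97M-V/def2-TZVP gives 28.0 kcal/mol.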